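Two bonds have to be made and one broken in `O=[C:1]1C(O)[CH2:2]1.O=[C:5]=[CH2:7]>>O=[C:5]1[CH2:7][C:1](=O)C(O)[CH2:2]1`: C2-C5 and C7-C1 form, and C2-C1 breaks. A class means here the same pattern of bonds that form, break or change their order, between the same elements; its members are steps of two public data sets, computed anew. The ring molecule `O=[C:1]1[CH2:2]C1O` is a cyclopropanone with one hydroxyl substituent. Its three ring carbons are the carbonyl carbon C1, the methylene carbon C2 and an unlabelled methine carbon, which bears the hydroxyl group and is bonded to both C1 and C2. The other molecule, `[CH2:7]=[C:5]=O`, is ketene: C5 carries a doubly bonded oxygen and is doubly bonded in turn to the methylene carbon C7. The bond C2-C1 is one side of the three-membered ring, and the methine carbon stands opposite it as a spectator attached to both of its ends. Each end of that bond finds a new partner in ketene: the methylene carbon C2 bonds to the carbonyl carbon C5, and the carbonyl carbon C1 bonds to the methylene carbon C7. C7-C5 drops to a single bond. At the saddle point the reacting atoms C1, C2, C5 and C7 form a ring of four atoms. No hydrogen changes its carbon, and the hydroxyl group stays on the methine carbon. The product `O=[C:5]1[CH2:7][C:1](=O)C(O)[CH2:2]1` is a five-membered carbocycle in which the two carbons of ketene now stand in the opened ring; C5 and C1 are both ketone carbons, and C7 is a methylene group bonded to each of them.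

On geometries from B3LYP-D3(BJ)/def2-SVP throughout: electronic energies in the gas phase, with barriers from the separated molecules. From M06-2X/def2-TZVP to ωB97M-V/def2-TZVP this step's barrier goes from 20.9 kcal/mol to 21.2 kcal/mol: by +0.3 kcal/mol. In its class, 189 steps computed alike, the same change comes to +0.1 kcal/mol in the median and to between -1.0 kcal/mol and +1.5 kcal/mol in eight of ten: this step lies inside that span. Between M06-2X/def2-TZVP and ωB97M-V/def2-TZVP the class's median move is small, +0.1 kcal/mol: on a next step of this class computed alike it is the allowance that counts: 1.4 kcal/mol around the barrier at M06-2X/def2-TZVP with the median added, as in eight of ten or more of these steps. On this step itself 20.9 kcal/mol with the median added gives 21.0 kcal/mol, 0.2 kcal/mol from the 21.2 kcal/mol at ωB97M-V/def2-TZVP: within that allowance; with nothing added the two barriers lie 0.3 kcal/mol apart; this step is one of the 189 steps counted.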